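How high is the barrier for `COC(=O)[C:6]1=[C:3](C(OC)OC)[C@H:1]2O[C@@H:4]1[CH:2]=[CH:8]2>>COC(=O)[C:6]#[C:3]C(OC)OC.o1[cH:1][cH:8][cH:2][cH:4]1`, and how much does that number depend on the level of theory?

Start with the bonds. C1-C3 and C4-C6 have to break, and no bond forms between atoms that were apart. In the reactant, C3 carries the carbon with two methoxy groups, C6 carries the ester group, and these two atoms are joined by a double bond. C1 and C4 are the two bridgehead carbons, each bonded to the ring oxygen, and C8 and C2 are joined by a second double bond on the other side of the six-membered carbon ring. On the alkyne side, C6-C3 rises to a triple bond. On the other side, C1-C8 and C2-C4 each rise to a double bond and C8-C2 drops to a single bond, which leaves a five-membered ring around the oxygen.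

As drawn, from left to right, this step is a retro-Diels-Alder loss of an alkyne from a 7-oxanorbornadiene to a furan.

The saddle point and the minima on both sides were optimised at B3LYP-D3(BJ)/def2-SVP in the gas phase, and the other four levels are single points on those structures. Two questions are open. How high does the saddle point lie above the reactant? And what number does each of the other levels attach to that same saddle point?

Barriers are counted from the reactant at its lowest located minimum; unless something else is named they are given in electronic energy, in the gas phase, at B3LYP-D3(BJ)/def2-SVP.

Starting from the optimised structures, the calculation finds a barrier in electronic energy above the reactant at its lowest located minimum at B3LYP-D3(BJ)/def2-SVP in the gas phase that comes to 36.8 kcal/mol. The first single point brings a barrier in electronic energy above the reactant at its lowest located minimum at B3LYP-D3(BJ)/def2-TZVP//B3LYP-D3(BJ)/def2-SVP in the gas phase that comes to 35.7 kcal/mol. Next in the series stands a barrier in electronic energy above the reactant at its lowest located minimum at M06-2X/def2-TZVP//B3LYP-D3(BJ)/def2-SVP in the gas phase that comes to 39.0 kcal/mol. Then comes a barrier in electronic energy above the reactant at its lowest located minimum at ωB97M-V/def2-TZVP//B3LYP-D3(BJ)/def2-SVP in the gas phase that comes to 43.0 kcal/mol. The series closes with a barrier in electronic energy above the reactant at its lowest located minimum at ωB97X-D/def2-SVP//B3LYP-D3(BJ)/def2-SVP in the gas phase that comes to 44.1 kcal/mol.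

What about the two ends of the step, the reactant on one side and the alkyne and furan apart on the other? The optimised structures carry a reaction energy of 23.0 kcal/mol in electronic energy between the separate, relaxed molecules of the two sides at B3LYP-D3(BJ)/def2-SVP in the gas phase. The first single point brings a reaction energy of 16.7 kcal/mol in electronic energy between the separate, relaxed molecules of the two sides at B3LYP-D3(BJ)/def2-TZVP//B3LYP-D3(BJ)/def2-SVP in the gas phase. Next stands a reaction energy of 19.2 kcal/mol in electronic energy between the separate, relaxed molecules of the two sides at M06-2X/def2-TZVP//B3LYP-D3(BJ)/def2-SVP in the gas phase. Then comes a reaction energy of 24.4 kcal/mol in electronic energy between the separate, relaxed molecules of the two sides at ωB97M-V/def2-TZVP//B3LYP-D3(BJ)/def2-SVP in the gas phase. The series closes with a reaction energy of 27.4 kcal/mol in electronic energy between the separate, relaxed molecules of the two sides at ωB97X-D/def2-SVP//B3LYP-D3(BJ)/def2-SVP in the gas phase.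

How far does each single-point barrier stand from the barrier of the optimisation? Take the levels in the same order. To begin, going from B3LYP-D3(BJ)/def2-SVP to B3LYP-D3(BJ)/def2-TZVP//B3LYP-D3(BJ)/def2-SVP, in electronic energy in the gas phase, lowers the barrier, counted from the reactant at its lowest located minimum, by 1.1 kcal/mol. Next, going from B3LYP-D3(BJ)/def2-SVP to M06-2X/def2-TZVP//B3LYP-D3(BJ)/def2-SVP, in electronic energy in the gas phase, raises the barrier, counted from the reactant at its lowest located minimum, by 2.2 kcal/mol. For the third single point, going from B3LYP-D3(BJ)/def2-SVP to ωB97M-V/def2-TZVP//B3LYP-D3(BJ)/def2-SVP, in electronic energy in the gas phase, raises the barrier, counted from the reactant at its lowest located minimum, by 6.2 kcal/mol. And to close the series, going from B3LYP-D3(BJ)/def2-SVP to ωB97X-D/def2-SVP//B3LYP-D3(BJ)/def2-SVP, in electronic energy in the gas phase, raises the barrier, counted from the reactant at its lowest located minimum, by 7.3 kcal/mol.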